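The drawn structure is `S(C(F)(F)F)c1c[cH:5][c:7]([C:2](=[O:1])[NH:8][c:4]2[cH:6]nncc2C(O)=O)cc1`. Its walk begins at the carboxylic acid on the pyridazine ring. The ring carbon beside the acid-bearing carbon is C4, which also neighbours C6 and carries N8. N8 holds H8 and the carbonyl carbon C2, and C2 bears O1 and C7 of a benzene ring with a trifluoromethylthio group opposite C7. The moving part is C2-N8. What happens here is a rotation around the carbon-nitrogen bond of an N-aryl amide. A calculation follows this turn from minimum to minimum. The origin of both energies and geometries is a neural network potential named OrbMol v2.

Working from the drawing alone, the forecaster took the start for the ordinary anilide arrangement, with C4 on the carbonyl side, H8 reaching the carbonyl of the neighbouring acid and the electron-poor hydrogen on C6 touching O1, and judged it unusually stable. Turning about C2-N8, the forecaster reasoned, would break the overlap of the nitrogen lone pair with the carbonyl, pyramidalise N8 and stretch the axis towards a single bond. The electron-poor diazine ring and the acid already pulled on that lone pair, which was taken to lower the intrinsic barrier. Against this stood the strained hydrogen bond and the contact with C6 lost on the way up, while the benzoyl ring, with its withdrawing thioether, was thought to help a little at the saddle. At the end, H8 was pictured beside O1 with the two rings facing each other, forcing the pyridazine ring out of plane, weakening the hydrogen bond to the acid and losing aryl conjugation. The forecaster therefore placed the end clearly uphill, further than in a plain anilide.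

Values are gas-phase electronic energy, counted from the first minimum, unless noted. The turn passes over a 12.1 kcal/mol barrier in electronic energy. A single initial conformer lies behind the barrier. The saddle point also carries a barrier of 11.6 kcal/mol in free energy at 298 K, low modes treated after Grimme and a return barrier of 6.5 kcal/mol in electronic energy. The end lies 5.6 kcal/mol above the start in electronic energy, and the free energy of the step at 298 K comes to 5.4 kcal/mol. In the form it leaves C4 stands on the side of O1, and in the form it reaches H8 does. At the saddle point C4 and H8 straddle the carbonyl plane and lean toward O1. In the form it leaves the torsion angle O1-C2-N8-H8 is about 175°, at the transition state 78°, in the form it reaches about 20°. The torsion O1-C2-N8-C4 reads -76° at the transition state, against about 0° in the form it leaves and about -155° in the form it reaches. C2-N8 goes from 1.38 Å in the form it leaves to 1.44 Å at the transition state and to 1.39 Å in the form it reaches. The total of the bond angles around N8 is 360° in the form it leaves, about 355° at the transition state and 360° in the form it reaches. C2-O1 moves from 1.21 Å through 1.20 Å at the saddle to 1.21 Å. The potential imitates ωB97M-V/def2-TZVPD. In the form it leaves the departure from flat about N8-C4 is about 5°, at the transition state about 15°, in the form it reaches about 20°. The group joined through C2-C7 turns as well: the twist about C2-C7 (zero when flat) reads about 0° in the transition structure, against about 20° in the form it leaves and about 40° in the form it reaches. Just one of the two paths over the top was followed. The guess of 17.5 kcal/mol for the barrier in electronic energy turned out 5.4 kcal/mol too high. For end minus start in electronic energy the forecast stood at 7.0 kcal/mol, 1.4 kcal/mol too high. The forecast of 1.44 Å for the axis at the transition state met the computed value.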